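`c1ccc(/[CH:5]=[CH:6]\[CH2:7][SiH3:8])cc1>>c1ccc([C@H:5]([SiH3:8])[CH:6]=[CH2:7])cc1`

`C/[CH:5]=[CH:6]\[CH2:7][SiH3:8]>>C[C@@H:5]([CH:6]=[CH2:7])[SiH3:8]`

Each of the two reactions drawn here, read from left to right, is a 1,3-silyl shift of an allylsilane.

The single change between the two structures is the group on C5: the phenyl member has a phenyl ring there, the methyl member a methyl group. The rest of the two starting molecules is drawn alike. Each has a three-carbon allyl unit, C5, C6 and C7, with the double bond between C5 and C6. C7 is a methylene carbon, and it carries the silyl group, whose silicon is Si8.

In both reactions Si8-C5 forms and Si8-C7 breaks, so the silyl group ends up at the other end of the allyl unit. In the same step, C6-C5 drops to a single bond and C7-C6 rises to a double bond. The varied group stands directly on a reacting atom: C5 is the carbon that gains the bond to silicon. C7, the carbon that loses it, lies two bonds away from C5 through C6.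

Each product is again an allylsilane, now with a terminal vinyl group, C6 and C7. Its C5 carries four different groups: hydrogen, the silyl group, the vinyl group, and the phenyl or methyl group. That carbon is a stereocentre, drawn as a single enantiomer.

The geometries come from B3LYP-D3(BJ)/def2-SVP for both levels; either member's barrier starts from the reactant at its lowest located minimum; electronic energy and the gas phase hold for every barrier here; gaps of 1.0 kcal/mol or less are left uncalled.

The phenyl member comes to a barrier of 49.7 kcal/mol at B3LYP/def2-SVP, the methyl member to one of 52.9 kcal/mol; the phenyl member's is the lower by 3.2 kcal/mol.

At B3LYP-D3(BJ)/def2-SVP, the phenyl member has a barrier of 48.6 kcal/mol and the methyl member one of 51.8 kcal/mol; between the two lies a gap of 3.2 kcal/mol, the phenyl member being the lower.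

With the change of level the phenyl member's barrier moves by -1.1 kcal/mol and the methyl member's by -1.1 kcal/mol; the gap, the methyl member's barrier less the phenyl member's, stays at +3.2 kcal/mol: no move, to the tenth.

Across 245 counted pairs of 186 reactions in this class, the same change of level moves a barrier by 2.0 kcal/mol in the median and a pair's gap by 0.4 kcal/mol, sizes without sign; eight of ten gaps move by 0.8 kcal/mol or less; the order that is called at B3LYP/def2-SVP, in 158 pairs, stands at B3LYP-D3(BJ)/def2-SVP in 145, is turned round in none and is too close to call in 13; the count holds this pair too.

If a further pair of this class is in question, the gap at B3LYP-D3(BJ)/def2-SVP is estimated as the gap at B3LYP/def2-SVP, plus or minus 0.8 kcal/mol in eight cases of ten; against a gap's 0.4 kcal/mol, a barrier's own median move is 2.0 kcal/mol: twice as much or more; these numbers leave aside how near either level comes to the truth.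

For this pair the gap's move is 0.0 kcal/mol: within the 0.8 kcal/mol of eight in ten; and the order stands: the lower barrier is the phenyl member's at B3LYP/def2-SVP and at B3LYP-D3(BJ)/def2-SVP.

How often such an estimate holds was counted on some computed cases of the class; for further cases it may hold less often.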